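Bonds to make and break in `CO[B:5](OC)[CH2:6]/[CH:4]=[CH:1]/Cl.FC[CH:3]=[O:7]>>CO[B:5](OC)[O:7][C@H:3](CF)[C@H:1](Cl)[CH:4]=[CH2:6]`: C1-C3 and B5-O7 are new on the product side, and C6-B5 is gone. As drawn, from left to right, this step is an allylboration of an aldehyde.

Left side first, two molecules. The boron reagent is `CO[B:5]([CH2:6]/[CH:4]=[CH:1]/Cl)OC`: B5 carries two methoxy groups and the methylene carbon C6. C6 is bonded to C4, and C4 is double-bonded to C1, with that double bond drawn E. C1 bears one chlorine and one hydrogen. The aldehyde is `[O:7]=[CH:3]CF`, fluoroacetaldehyde: C3 carries a hydrogen, the fluoromethyl group and the double bond to O7.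

Right side, one molecule: `[CH2:6]=[CH:4][C@@H:1](Cl)[C@@H:3](CF)[O:7][B:5](OC)OC`, a borate. Its B5 is bonded to three oxygens, namely the two of the methoxy groups and O7. Note for later: C3 now carries O7, a hydrogen, the fluoromethyl group and C1, while C1 carries the chlorine, a hydrogen, C3 and C4. O7-C3 drops to a single bond. C1-C4 drops to a single bond as well. C4-C6 rises to a double bond, which gives a vinyl group with C6 as its methylene end. C1 and C3 are both stereocentres in the product as drawn.

Only the level of the energy changes: the geometries are those of B3LYP-D3(BJ)/def2-SVP; each reaction energy is taken between the separate, relaxed molecules of the two sides; the comparison is of electronic energies in the gas phase. This step's reaction energy is -49.4 kcal/mol at B3LYP-D3(BJ)/def2-SVP and -42.4 kcal/mol at B3LYP-D3(BJ)/def2-TZVP; the shift is +7.0 kcal/mol. Among the 98 steps counted for this class, the median shift is +6.1 kcal/mol and eight of ten fall between +5.1 kcal/mol and +6.9 kcal/mol; among those counted, this step lies over that span. On a further step of the class, add 6.1 kcal/mol to the value at B3LYP-D3(BJ)/def2-SVP, and the result estimates its reaction energy at B3LYP-D3(BJ)/def2-TZVP; the margin is 1.0 kcal/mol (how far the span above reaches from its median); that margin is on the change of level alone. On this step: -49.4 kcal/mol plus 6.1 kcal/mol gives -43.3 kcal/mol, against -42.4 kcal/mol at B3LYP-D3(BJ)/def2-TZVP; the difference, 0.9 kcal/mol, is inside the margin; a step beyond the span's end nearer the median can still lie inside the margin, which is the span's longer side.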